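What happens along the path of `COC(=O)C[C:6](=[O:7])[CH:9]=[C:10]=[O:5].C[C:2](C(F)(F)F)=[O:3]>>COC(=O)C[C:6]1=[CH:9][C:10](=[O:5])[O:3][C@@:2](C)(C(F)(F)F)[O:7]1`, bond by bond, and how high is its barrier?

The ketene carbon C10 carries O5 and is joined to C9, which bears one hydrogen. C9 is joined to the acyl carbon C6, which carries O7 and a methylene group that links it to the methyl ester. The ketone carbon C2 carries O3, a methyl group and a trifluoromethyl group. The step drawn here, read from left to right, is a [4+2] cycloaddition of an alpha-oxoketene with a carbonyl compound to a 1,3-dioxin-4-one. Two bonds form, O7-C2 and C10-O3. The drawn product holds a six-membered ring with two ring oxygens. O7-C6 drops to a single bond, C9-C10 drops to a single bond, C2-O3 drops to a single bond and C6-C9 rises to a double bond.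

From the structures one would expect the ketone oxygen O3 to attack the ketene carbon C10, so C10-O3 should begin to form before O7-C2. The forecaster reasoned that positive character would build at C2 and that O7 would then capture it. It thought that the second bond would close while the first was still developing, and it expected one stage with one transition state. The forecaster thought that the activated ketene would keep the barrier down; it reasoned that the trifluoromethyl group would push the barrier up by lowering the nucleophilicity of O3. The transition state should be central.

What follows is electronic energy at B3LYP-D3(BJ)/def2-SVP in the gas phase wherever nothing else is named, with each barrier counted from the complex of the two partners. The bond orders are of Wiberg's kind, in the IAO basis and the charges are IAO charges. O7-C2 and C10-O3 are the bonds to watch from the reactant end. In the calculation, 25% into the stretch of the path in which the bonds change, the electronic energy at B3LYP-D3(BJ)/def2-SVP in the gas phase stands at 6.4 kcal/mol above the complex of the two partners; O7-C2 is 2.23 Å long (bond order 0.12), C10-O3 is 2.31 Å long (0.09).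

Where does the transition state lie? The transition state comes at 51% of the stretch of the path in which the bonds change. The blind forecast that the transition state would be central does not hold: judged by how far the bond changes have come, the transition state is early.

How high is that saddle point? The climb comes out as a barrier in electronic energy above the complex of the two partners at B3LYP-D3(BJ)/def2-SVP in the gas phase that comes to 8.2 kcal/mol. The second level gives a barrier in electronic energy above the complex of the two partners at ωB97M-V/def2-TZVP//B3LYP-D3(BJ)/def2-SVP in the gas phase that comes to 11.0 kcal/mol. The blind forecast of 14.0 kcal/mol for the barrier in electronic energy above the complex of the two partners at B3LYP-D3(BJ)/def2-SVP in the gas phase came out 5.8 kcal/mol too high.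

Do O7-C2 and C10-O3 change one after the other? The blind forecast that C10-O3 would change before O7-C2 along the path does not hold: along the path O7-C2 and C10-O3 change together. At the transition state, O7-C2 and C10-O3 are about equally far along.

Now the shape of the path. The blind forecast that the path would run in one stage holds: the path runs in one stage.

The next place to read O7-C2 and C10-O3 lies past the saddle point, where 75% into the stretch of the path in which the bonds change, the electronic energy at B3LYP-D3(BJ)/def2-SVP in the gas phase stands at 1.8 kcal/mol above the complex of the two partners; O7-C2 is 1.74 Å long (bond order 0.59), C10-O3 is 1.70 Å long (0.58). At 75% of that stretch the path is not yet at its end: the energy there lies 20.6 kcal/mol above the minimum at the product end of the path. The calculation gives a reaction energy of -18.8 kcal/mol in electronic energy between the minima at the two ends of the path at B3LYP-D3(BJ)/def2-SVP in the gas phase.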